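On the reacting atoms of `C[C:4]#[N+:9][CH-:2]/[CH:6]=[C:1](/Cc1ccccc1)[CH3:8]>>C/[CH:4]=[N:9]/[CH:2]=[CH:6]\[C:1](Cc1ccccc1)=[CH2:8]`, a methyl group sits on the nitrile carbon C4 and a benzyl group on C1, next to the methyl carbon C8. As drawn, from left to right, this step is a [1,6] shift of hydrogen from a methyl group, cis to the dipole on the far carbon of the vinyl group, to the nitrile carbon of a C-vinyl nitrile ylide, giving a 2-azatriene. The reactant `C[C:4]#[N+:9][CH-:2]/[CH:6]=[C:1](\[CH3:8])Cc1ccccc1` carries a formal positive charge on N9 and a formal negative charge on C2, the carbon bonded to N9. C4 is triply bonded to N9. C2 holds one hydrogen and is joined to C6, which also holds one hydrogen and is doubly bonded to C1. C8 carries three hydrogens, among them H8. In the step, the H8-C8 bond breaks and the H8-C4 bond forms. C8-C1 rises to a double bond, C1-C6 drops to a single bond, and C6-C2 rises to a double bond. The triple bond at C4 is a double bond to N9 in the product `[CH2:8]=[C:1](/[CH:6]=[CH:2]\[N:9]=[CH:4]\C)Cc1ccccc1`, a neutral molecule. There C4 bears the former H8 and its methyl group, and C8 is a methylene end with two hydrogens. Every barrier here is an electronic energy at B3LYP-D3(BJ)/def2-SVP; barriers are heights above the reactant at its lowest located minimum; nothing was optimised in a solvent model: the gas-phase geometries are kept, and the energy in such a model is computed on them as they are. This step's barrier is 13.5 kcal/mol in a conductor-like polarizable continuum model of acetonitrile and 14.1 kcal/mol in the SMD (solvation model based on density) continuum model of acetonitrile; the shift with the change of model is +0.6 kcal/mol. Looking at all 166 counted steps of this class, eight of ten shifts lie from +0.5 kcal/mol to +0.8 kcal/mol, around a median of +0.6 kcal/mol; this step is one of the counted; it lies within that span. Turning to a further step of this class, the barrier in the conductor-like model of acetonitrile plus 0.6 kcal/mol serves as the estimate of the one in the SMD model of acetonitrile; that estimate has a margin of 0.2 kcal/mol, the span's greatest distance from the median; such a margin leaves each model's own error aside. Put to this step, the rule gives 13.5 kcal/mol plus 0.6 kcal/mol, or 14.1 kcal/mol: to the tenth the barrier computed in the SMD model of acetonitrile; had nothing been added, 0.6 kcal/mol would lie between the two.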